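`CC/[CH:2]=[N+:8](/C)[O-:5].FC(F)C[C:7]#[CH:6]>>CC[C@H:2]1[N:8](C)[O:5][C:7](CC(F)F)=[CH:6]1`

`C=C/[CH:2]=[N+:8](/C)[O-:5].FC(F)C[C:7]#[CH:6]>>C=C[C@@H:2]1[N:8](C)[O:5][C:7](CC(F)F)=[CH:6]1`

Each of the two reactions drawn here, read from left to right, is a 1,3-dipolar cycloaddition of a nitrone to an alkyne.

In the ethyl member and the vinyl member alike, the alkyne partner is the same: a terminal alkyne whose C6 carries hydrogen and whose C7 carries a methylene group capped by a difluoromethyl end. The nitrone core is shared as well: C2 carries one hydrogen and is double-bonded to N8, N8 bears a methyl group and a formal positive charge, and O5, singly bonded to N8, bears a formal negative charge. In both reactions two bonds form: C2-C6 joins the nitrone carbon to the terminal alkyne carbon, and O5-C7 joins the nitrone oxygen to the internal alkyne carbon. No bond breaks as drawn. C2-N8 drops to a single bond, and C6-C7, a triple bond in the alkyne, is a double bond in the product. The one group that is changed stands on C2, an atom of the new bond C2-C6: it is an ethyl group in the ethyl member and a vinyl group in the vinyl member. Each product is a five-membered ring of C2, C6, C7, O5 and N8, with the methyl group on N8, the difluorinated chain on C7 and the changed group on C2.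

All barriers here come from one level, B3LYP-D3(BJ)/def2-SVP, in the gas phase; each structure is optimised at B3LYP-D3(BJ)/def2-SVP, and the harmonic frequencies are computed on it at the same level; at 1.0 kcal/mol or less a gap counts as too close to call; either member's barrier starts from the separated molecules; a free energy here means 298.15 K and an ideal gas at 1 atm for every molecule; the free energy, unlike the electronic energy, counts that two separate molecules give up free motion to reach one saddle point.

In electronic energy the calculation gives 5.8 kcal/mol for the ethyl member and 7.3 kcal/mol for the vinyl member, a gap of 1.5 kcal/mol with the ethyl member as the lower.

For the ethyl member the barrier in free energy is 19.6 kcal/mol, for the vinyl member it is 21.3 kcal/mol; the ethyl member's is the lower by 1.7 kcal/mol.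

Going from electronic energy to free energy, the barrier of the ethyl member moves by +13.8 kcal/mol, that of the vinyl member by +14.0 kcal/mol; the vinyl member's barrier less the ethyl member's makes a gap of +1.5 kcal/mol before the change and of +1.7 kcal/mol after, a move of 0.2 kcal/mol.

Among 264 counted pairs that 272 reactions of the class form, a barrier's move has a median size of 13.4 kcal/mol, a gap's move one of 0.5 kcal/mol, and eight of ten gaps move by no more than 0.9 kcal/mol; among the 181 pairs with a called gap in electronic energy the order is the same in free energy for 162, the other way round for none and too close to call for 19; this pair is one of those counted.

For a further pair of this class, take the gap in electronic energy as the estimate of the gap in free energy, usually to within 0.9 kcal/mol; against a gap's 0.5 kcal/mol, a barrier's own median move is 13.4 kcal/mol: twice as much or more; these numbers leave aside how near the harmonic treatment comes to the truth.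

Here the gap moves by 0.2 kcal/mol and so lies within the 0.9 kcal/mol that eight of ten keep; the order of the two holds, with the ethyl member the lower in electronic energy as in free energy.

How often such an estimate holds was counted on some computed cases of the class; for further cases it may hold less often.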